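Notes for later, on what "the barrier" of one saddle point means. Reading the drawing first: `[CH:2]#[C:6]C1OCCO1` is a terminal alkyne. Its end carbon C2 still carries a hydrogen, and the inner carbon C6 sits on an acetal carbon bonded to two oxygens. That acetal carbon belongs to a five-membered ring. The partner `C[S:4][OH:8]` has a methyl group on S4, and S4 also carries O8, which bears H8.

As drawn, the whole step is `C1COC([C:6]#[CH:2])O1.C[S:4][OH:8]>>C[S@@:4](/[CH:2]=[CH:6]/C1OCCO1)=[O:8]`. As drawn, from left to right, this step is a syn addition of a sulfenic acid to an alkyne over five centres, giving the vinyl sulfoxide. Comparing the two sides: C6-H8 forms, C2-S4 forms and O8-H8 breaks, so H8 ends up on C6 and S4 ends up on C2. The five-membered ring stays untouched.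

Questions to settle: how high is the saddle point above the complex of the two partners? What happens to that number when I change the kind of energy? What do other levels make of the same geometries? What does a solvent model do to it?

I need one convention before any number: unless something else is named, barriers are counted from the complex of the two partners and given in electronic energy, in the gas phase, at ωB97M-V/def2-TZVP//B3LYP-D3(BJ)/def2-SVP. On this footing, the step has a barrier of 20.5 kcal/mol above the complex of the two partners, in electronic energy at ωB97M-V/def2-TZVP//B3LYP-D3(BJ)/def2-SVP in the gas phase.

Now one kind of energy after another, starting from that electronic value. With zero-point energy included, the step has a barrier of 17.7 kcal/mol above the complex of the two partners, in electronic energy with zero-point energy at ωB97M-V/def2-TZVP//B3LYP-D3(BJ)/def2-SVP in the gas phase. Enthalpy gives a barrier of 16.9 kcal/mol above the complex of the two partners, in enthalpy at ωB97M-V/def2-TZVP//B3LYP-D3(BJ)/def2-SVP in the gas phase.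

The free energy of activation is the difference in Gibbs free energy between the saddle point and the starting minimum, the quantity that enters the rate constant in transition state theory. The harmonic treatment gives a barrier of 18.5 kcal/mol above the complex of the two partners, in free energy (harmonic, 1 atm) at ωB97M-V/def2-TZVP//B3LYP-D3(BJ)/def2-SVP in the gas phase. Changing the standard state brings a barrier of 18.5 kcal/mol above the complex of the two partners, in free energy (harmonic, 1 M) at ωB97M-V/def2-TZVP//B3LYP-D3(BJ)/def2-SVP in the gas phase. The treatment of the low modes comes next, and the step has a barrier of 18.4 kcal/mol above the complex of the two partners, in free energy (low modes after Grimme, 1 atm) at ωB97M-V/def2-TZVP//B3LYP-D3(BJ)/def2-SVP in the gas phase. Its counterpart at the other standard state is a barrier of 18.4 kcal/mol above the complex of the two partners, in free energy (low modes after Grimme, 1 M) at ωB97M-V/def2-TZVP//B3LYP-D3(BJ)/def2-SVP in the gas phase.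

Next, the level of theory, with the structures kept. One set of structures, the saddle point and the minima on both sides as optimised at B3LYP-D3(BJ)/def2-SVP, gives a barrier in electronic energy above the complex of the two partners in the gas phase of 19.6 kcal/mol at B3LYP-D3(BJ)/def2-SVP, 18.9 kcal/mol at B3LYP-D3(BJ)/6-31G(d), 17.2 kcal/mol at B3LYP-D3(BJ)/def2-TZVP, 12.9 kcal/mol at PBE0-D3(BJ)/def2-TZVP and 20.5 kcal/mol at ωB97M-V/def2-TZVP. Each one can also be set against the geometry's own level. For one change of basis set, going from B3LYP-D3(BJ)/def2-SVP to B3LYP-D3(BJ)/6-31G(d)//B3LYP-D3(BJ)/def2-SVP, in electronic energy in the gas phase, moves the barrier, counted from the complex of the two partners, by 0.7 kcal/mol: the two values count as about the same. For another, going from B3LYP-D3(BJ)/def2-SVP to B3LYP-D3(BJ)/def2-TZVP//B3LYP-D3(BJ)/def2-SVP, in electronic energy in the gas phase, lowers the barrier, counted from the complex of the two partners, by 2.4 kcal/mol. With both functional and basis set changed, going from B3LYP-D3(BJ)/def2-SVP to PBE0-D3(BJ)/def2-TZVP//B3LYP-D3(BJ)/def2-SVP, in electronic energy in the gas phase, lowers the barrier, counted from the complex of the two partners, by 6.7 kcal/mol.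

Solvent models come last. For acetonitrile, the barrier, counted from the complex of the two partners, moves by 0.2 kcal/mol on the way from the gas phase into a conductor-like polarizable continuum model of acetonitrile, at B3LYP-D3(BJ)/def2-SVP, in electronic energy: the two values count as about the same. Staying with acetonitrile, the barrier, counted from the complex of the two partners, moves by 0.2 kcal/mol on the way from the gas phase into the SMD (solvation model based on density) continuum model of acetonitrile, at B3LYP-D3(BJ)/def2-SVP, in electronic energy: the two values count as about the same. For toluene, the barrier, counted from the complex of the two partners, moves by 0.0 kcal/mol on the way from the gas phase into a conductor-like polarizable continuum model of toluene, at B3LYP-D3(BJ)/def2-SVP, in electronic energy: the two values count as about the same. Staying with toluene, the barrier, counted from the complex of the two partners, moves by 0.3 kcal/mol on the way from the gas phase into the SMD (solvation model based on density) continuum model of toluene, at B3LYP-D3(BJ)/def2-SVP, in electronic energy: the two values count as about the same.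

Where does the step lead? It leads to `C[S@](=O)/C=C/C1OCCO1`. The calculation finds a -15.6 kcal/mol reaction energy between the minima at the two ends of the path, in electronic energy at B3LYP-D3(BJ)/def2-SVP in the gas phase. The step ends on a -25.5 kcal/mol reaction energy between the minima at the two ends of the path, in electronic energy at ωB97M-V/def2-TZVP//B3LYP-D3(BJ)/def2-SVP in the gas phase.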